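What stands on each side of `Fc1cc(F)cc(C[C:5]#[CH:8])c1.C[BH:6]C>>C[B:6](C)/[CH:8]=[CH:5]/Cc1cc(F)cc(F)c1`, and which bonds between the named atoms are new or gone?

At the reacting atoms the drawing shows one hydrogen on C8, a methylene group on C5, and two methyl groups beside H6 on B6. As drawn, from left to right, this step is a hydroboration of an alkyne by a free monomeric borane, boron and hydrogen adding to one side over four centres.

The left side holds two molecules. One is a terminal alkyne, with C8 at the open end of the triple bond to C5; the methylene group joins a benzene ring that carries fluorine atoms at both positions meta to it. The other is dimethylborane. The right side holds one molecule, an alkenylborane. Two bonds are new there: C8-B6 forms and C5-H6 forms. One is gone: B6-H6 breaks, and H6 passes from B6 to C5. Between C8 and C5 the drawing has a triple bond on the left and a double bond on the right. Across that double bond, B6 stands trans to the methylene group and cis to H6 as drawn.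

A reaction energy is the difference between the separate, relaxed molecules of the two sides; the two levels differ in how the energy is computed, not in the structures: the geometries are those of B3LYP-D3(BJ)/def2-SVP; the comparison is of electronic energies in the gas phase. The reaction energy of this step is -50.1 kcal/mol at B3LYP/def2-SVP, -54.8 kcal/mol at B3LYP-D3(BJ)/def2-SVP, a shift of -4.7 kcal/mol. Within the class, over 155 counted steps, the same change of level shifts the reaction energy by -5.3 kcal/mol in the median, by -7.7 kcal/mol to -4.1 kcal/mol in eight of ten; this step is among those counted and lies inside that span. Given a further step of the class, the reaction energy at B3LYP-D3(BJ)/def2-SVP is estimated as the one at B3LYP/def2-SVP less 5.3 kcal/mol, usually to within 2.4 kcal/mol, as far as that span reaches from the median; such a margin covers the move from one level to the other and says nothing of the error left at the second. Applied to this step, the rule turns -50.1 kcal/mol into -55.4 kcal/mol (less 5.3 kcal/mol), against -54.8 kcal/mol at B3LYP-D3(BJ)/def2-SVP; the two values lie 0.6 kcal/mol apart, inside the margin; the rule aside, 4.7 kcal/mol separates the value at B3LYP/def2-SVP from the value at B3LYP-D3(BJ)/def2-SVP.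

How often such an estimate holds was counted on some computed cases of the class; for further cases it may hold less often.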